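The question is which bonds have to be made and broken in `COC(=O)[CH:1]=[N+:5]=[N-:8].C1CC[C:4](=[S:7])C1>>COC(=O)[C@H:1]1[N:5]=[N:8][C:4]2(CCCC2)[S:7]1`, and what barrier this step has in the calculation. C1-S7 and N8-C4 have to be made, and no bond has to be broken outright. As drawn, from left to right, this step is a 1,3-dipolar cycloaddition of a diazo compound to a thiocarbonyl group. The diazo partner is methyl diazoacetate. Its C1 bears one hydrogen and the methyl ester group, and is drawn with a double bond to N5. N5 stands in the middle of the chain C1, N5, N8 and carries a formal positive charge; N8 is the end atom of that chain and carries a formal negative charge. The thiocarbonyl partner is cyclopentanethione. Its C4 is a member of a five-membered carbon ring, has a methylene group on each side within that ring, bears no hydrogen, and is drawn with a double bond to S7. S7 has no other neighbour. The two molecules join end to end: the carbon end of the diazo chain, C1, bonds to the sulfur atom S7, and the nitrogen end, N8, bonds to the ring carbon C4. In the same step C1-N5 drops to a single bond, and S7-C4 drops to a single bond. The product holds a new five-membered ring of C1, N5, N8, C4 and S7, in which N5 and N8 are drawn with a double bond and without formal charges. C4 is now a spiro centre shared by the new ring and the carbon ring, and C1, bearing its hydrogen, the ester group, N5 and S7, is a stereocentre. Barriers from the separated molecules, in electronic energy, in the gas phase, on geometries optimised at B3LYP-D3(BJ)/def2-SVP. This step's barrier is 7.1 kcal/mol at B3LYP-D3(BJ)/def2-SVP and 10.7 kcal/mol at B3LYP-D3(BJ)/def2-TZVP: it moves by +3.6 kcal/mol. That move has a median of +2.9 kcal/mol in its class (30 steps computed alike) and runs from +1.9 kcal/mol to +3.8 kcal/mol in eight of ten: this step lies inside that span. For a next step of this class computed alike: add the class's median to the barrier at B3LYP-D3(BJ)/def2-SVP and allow for 1.0 kcal/mol: in eight of ten or more of these steps the sum lay that near the barrier at B3LYP-D3(BJ)/def2-TZVP. On this step itself 7.1 kcal/mol with the median added gives 10.0 kcal/mol, 0.7 kcal/mol from the 10.7 kcal/mol at B3LYP-D3(BJ)/def2-TZVP: within that allowance; taken as it is, the barrier at B3LYP-D3(BJ)/def2-SVP misses that at B3LYP-D3(BJ)/def2-TZVP by 3.6 kcal/mol; this step is itself among the 30 steps counted.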